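In `COC(=O)[C:3]1=[C:8](C)[CH2:1][S:5](=O)(=O)[CH2:7]1>>COC(=O)[C:3]([C:8](C)=[CH2:1])=[CH2:7].O=[S:5]=O`, a methyl ester sits on C3 and a methyl group on C8, the two carbons of the ring double bond, while the neighbouring carbons C1 and C7 are methylene carbons bonded to S5, and S5 bears two oxygens.

The step drawn here, read from left to right, is a cheletropic loss of sulfur dioxide from a 3-sulfolene to a diene.

What is the starting molecule? It is the single ring `COC(=O)[C:3]1=[C:8](C)[CH2:1][S:5](=O)(=O)[CH2:7]1`, with five ring atoms: C3, C8, C1, S5 and C7 in that order, and C7 closing back onto C3. C3 and C8 carry no hydrogen. C1 and C7 carry two hydrogens each. The ester group and the methyl group are the only substituents on the ring carbons, and no atom bears a formal charge.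

How do the two carbons on sulfur differ as drawn? C1 stands next to C8, the carbon with the methyl group. C7 stands next to C3, the carbon with the ester group.

Which bonds are lost? C1-S5 breaks. C7-S5 breaks. These are the two links from sulfur to the ring, and its two oxygens stay on S5.

What changes among the carbons? C8-C3 drops to a single bond. C1-C8 rises to a double bond. C3-C7 rises to a double bond. The chain of C1, C8, C3 and C7 stays joined, and no new bond between two atoms forms as drawn.

What is new on the right? The ring is gone, and two molecules stand there. In `COC(=O)[C:3]([C:8](C)=[CH2:1])=[CH2:7]`, C1 and C7 are now methylene ends of the two double bonds. In `O=[S:5]=O`, S5 is bonded to its two oxygens alone.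

Geometries from B3LYP-D3(BJ)/def2-SVP; on them electronic energies in the gas phase, barriers from the reactant at its lowest located minimum.

At B3LYP-D3(BJ)/def2-SVP this step's barrier is 22.4 kcal/mol, at B3LYP-D3(BJ)/def2-TZVP 28.0 kcal/mol: a move by +5.6 kcal/mol.

Over 477 steps of the class, computed alike, that change has a median of +5.2 kcal/mol; its middle eight tenths run from +3.7 kcal/mol to +6.3 kcal/mol: this step lies inside that span.

In eight of ten or more of these steps the class's median, added to the barrier at B3LYP-D3(BJ)/def2-SVP, gave the barrier at B3LYP-D3(BJ)/def2-TZVP to within 1.5 kcal/mol: on a next step of the class computed alike allow for that much.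

On this step itself 22.4 kcal/mol with the median added gives 27.6 kcal/mol, 0.4 kcal/mol from the 28.0 kcal/mol at B3LYP-D3(BJ)/def2-TZVP: within that allowance. With the geometries unchanged, a better level, ωB97M-V/def2-TZVP, gives this step a barrier of 36.1 kcal/mol.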